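Bonds to make and break in `COC[C:6]1=[CH:4][CH:3]=[CH:5][C@H:8]1[B:9](OC)OC`: B9-C8 has to break in any case, and B9 has to form a new bond to another ring carbon. Reading the drawing: the ring has five carbons and two double bonds. C4-C6 and C3-C5 are the drawn double bonds. C8 carries a hydrogen and the boron with its two methoxy groups. C6 carries the methoxymethyl group, and C3, C4 and C5 each carry one hydrogen. C8 is joined to C5 on one side and to C6 on the other, and these two neighbours are the two places boron can go.

One option is the shift away from the group: `COC[C:6]1=[CH:4][CH:3]=[CH:5][C@H:8]1[B:9](OC)OC>>COC[C:6]1=[CH:8][C@H:5]([B:9](OC)OC)[CH:3]=[CH:4]1`. B9-C5 forms and B9-C8 breaks. In the drawing C8-C6 rises to a double bond and C3-C4 rises to a double bond, while C5-C3 drops to a single bond and C4-C6 drops to a single bond. The end structure is `COC[C:6]1=[CH:8][C@H:5]([B:9](OC)OC)[CH:3]=[CH:4]1`: boron sits on C5 next to a hydrogen, and C6 still has its group and a double bond, now to C8.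

The other option is the shift onto the substituted carbon: `COC[C:6]1=[CH:4][CH:3]=[CH:5][C@@H:8]1[B:9](OC)OC>>COC[C@@:6]1([B:9](OC)OC)[CH:4]=[CH:3][CH:5]=[CH:8]1`. Either enantiomer can take either path, and this path just happens to be drawn from the mirror image of the reactant shown for the first option. Here B9-C6 forms and B9-C8 breaks. C8-C5 rises to a double bond and C4-C3 rises to a double bond, while C6-C4 drops to a single bond and C3-C5 drops to a single bond. The end structure is `COC[C:6]1([B:9](OC)OC)[CH:4]=[CH:3][CH:5]=[CH:8]1`: C6 now holds boron and the group on one carbon, with no hydrogen there.

Same bond to break, two different bonds to form. Open points for later: how high is each transition state over the shared reactant? Can one path be named over the other? How far along is each shift at its saddle point? What charge does the receiving carbon carry there? And how do the two end structures compare in energy?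

Convention for these notes: energies are given in electronic energy at ωB97M-V/def2-TZVP//B3LYP-D3(BJ)/def2-SVP in the gas phase, unless something else is named, and a barrier is counted from the reactant at its lowest located minimum.

As for the two transition states in the calculation, the barrier in electronic energy above the reactant at its lowest located minimum at ωB97M-V/def2-TZVP//B3LYP-D3(BJ)/def2-SVP in the gas phase on the shift onto the substituted carbon path, 17.5 kcal/mol, and that on the shift away from the group path, 16.9 kcal/mol, are about the same. Written as one gap, the barrier in electronic energy above the reactant at its lowest located minimum at ωB97M-V/def2-TZVP//B3LYP-D3(BJ)/def2-SVP in the gas phase of the shift away from the group path and that of the shift onto the substituted carbon path lie 0.6 kcal/mol apart, which counts as about the same. For the verdict on the fork, the shift away from the group path and the shift onto the substituted carbon path lie too close to name a winner.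

Now the saddle points themselves, and a definition to keep in mind: the charges are IAO charges and the bond orders are of Wiberg's kind, in the IAO basis, at B3LYP-D3(BJ)/def2-SVP. Where does each saddle point stand between its two ends? The transition state is central in both paths. And the progress of the boron transfer, path against path? The two paths are about the same in the mean share of their change in bond order that the two forming and breaking bonds have made, the charge on B9, the charge on C8 and the synchronicity, all at the transition state.

The real difference between the two structures is the receiving carbon. On one path it is C5, with a hydrogen on it. On the other it is C6, with the methoxymethyl group on it. What charge sits on that carbon while boron is moving across? The optimised structures have -0.21 e on C5 at the transition state of the shift away from the group path, next to -0.07 e on C6 at the transition state of the shift onto the substituted carbon path.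

Then the two end structures, boron on C5 against boron on C6: the reaction energy in electronic energy between the separate, relaxed molecules of the two sides at ωB97M-V/def2-TZVP//B3LYP-D3(BJ)/def2-SVP in the gas phase on the shift away from the group path, 3.0 kcal/mol, is lower than that on the shift onto the substituted carbon path, 4.9 kcal/mol.

A last look at the two barriers, with the energies taken from the geometry method itself: the barrier in electronic energy above the reactant at its lowest located minimum at B3LYP-D3(BJ)/def2-SVP in the gas phase on the shift onto the substituted carbon path, 17.9 kcal/mol, and that on the shift away from the group path, 17.8 kcal/mol, are about the same.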